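Which atoms of this molecule become bonded to each other when its ring closes, and what is attached to them?

Start with the groups at the reacting atoms, as drawn: `COC(=O)[C:3]([C:1](C[Si](C)(C)C)=[CH2:2])=[N+:8]=[N-:4]>>COC(=O)[C:3]1=[C:1](C[Si](C)(C)C)[CH2:2][N:4]=[N:8]1`. The step drawn here, read from left to right, is a 1,5-electrocyclisation of a vinyldiazo compound to a 3H-pyrazole.

On the left stands an open-chain diazo ester. C3 carries the methyl ester group and is doubly bonded to N8, the inner nitrogen of the diazo group, which bears the formal positive charge. The outer nitrogen, N4, bears the formal negative charge. C3 is also joined to C1. C1 bears a trimethylsilylmethyl group, in which a methylene links it to a silicon with three methyl groups, and it is doubly bonded to C2, a methylene end with two hydrogens. On the right stands a five-membered ring with two neighbouring nitrogens in it. The new bond is C2-N4, which joins the methylene end to the outer nitrogen. No bond is gone on the product side. C2-C1 drops to a single bond, and C1-C3 rises to a double bond. C3 now holds N8 by a single bond, and the formal charges of the left side are absent on the right.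

By reaction energy is meant the difference between the reactant and the product, each at its lowest located minimum; electronic energies in the gas phase are used throughout; one set of geometries, optimised at B3LYP-D3(BJ)/def2-SVP, serves both levels. This step's reaction energy is -9.1 kcal/mol at M06-2X/def2-TZVP and -12.9 kcal/mol at ωB97M-V/def2-TZVP: the reaction energy shifts by -3.8 kcal/mol. Over 97 counted steps of this class, the shift has its median at -3.8 kcal/mol; -4.5 kcal/mol to -3.5 kcal/mol holds eight of ten; this step, one of those counted, lies inside that span. For a further step in this class, its reaction energy at M06-2X/def2-TZVP less 3.8 kcal/mol stands for the one at ωB97M-V/def2-TZVP, allowing 0.7 kcal/mol, as far as that span reaches from the median; the margin is on the shift between the two levels alone, not on how accurate either level is. Worked on this step, -9.1 kcal/mol less 3.8 kcal/mol makes -12.9 kcal/mol: the value at ωB97M-V/def2-TZVP, to the tenth.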